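`FC(F)(F)O[C:4]1=[C:9](F)[C:8](=[O:1])[C:6](=[O:5])[O:2]1`

A: C6 carries the carbonyl oxygen O5 and is bonded to ring oxygen O2 and to C8. C8 is a second carbonyl carbon, with O1 on it. Next along the ring, C9 bears a fluorine. C4 is bonded to O2 and bears an oxygen with a trifluoromethyl group on it. The reactant is a five-membered ring.

B: And the step as drawn?

A: The full equation is `FC(F)(F)O[C:4]1=[C:9](F)[C:8](=[O:1])[C:6](=[O:5])[O:2]1>>[O+:5]#[C-:6].FC(F)(F)O[C:4](=[O:2])[C:9](F)=[C:8]=[O:1]`. As drawn, from left to right, this step is a loss of carbon monoxide from a furan-2,3-dione to an alpha-oxoketene.

B: Which bonds have to change?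

A: Two bonds break, O2-C6 and C6-C8, so C6 leaves with O5. Then C8-C9 rises to a double bond, O2-C4 rises to a double bond, and C9-C4 drops to a single bond.

B: What would someone say from the structures alone?

A: The forecaster reasoned that the ring opening should turn the enol ether oxygen on C4 into a stabilising ester substituent. It argued that the lone pairs on O2 should push out the departing carbon. The forecaster expected carbon monoxide to be an exceptionally stable fragment. It reasoned that the groups present should make the loss easy.

B: And the energy balance?

A: The forecaster reasoned that the loss of two sigma bonds should be repaid by the triple bond of carbon monoxide and by ester and ketene conjugation. It reasoned that the conjugated carbonyls and the enol ether of the reactant should count on the other side. It expected a slightly uphill electronic balance.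

B: So how high is the climb?

A: Energies are given in electronic energy at ωB97M-V/def2-TZVP//B3LYP-D3(BJ)/def2-SVP in the gas phase and a barrier is counted from the reactant at its lowest located minimum, unless something else is named. The calculation finds a barrier that comes to 17.6 kcal/mol in electronic energy above the reactant at its lowest located minimum at ωB97M-V/def2-TZVP//B3LYP-D3(BJ)/def2-SVP in the gas phase. The blind forecast of 30.0 kcal/mol for the barrier in electronic energy above the reactant at its lowest located minimum at ωB97M-V/def2-TZVP//B3LYP-D3(BJ)/def2-SVP in the gas phase turned out 12.4 kcal/mol too high.

B: Is there another place to count from?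

A: The minimum at the reactant end of the path is one, and from there the step has a barrier that comes to 17.0 kcal/mol in electronic energy above the minimum at the reactant end of the path at ωB97M-V/def2-TZVP//B3LYP-D3(BJ)/def2-SVP in the gas phase.

B: What do other levels give on the same geometries?

A: With the saddle point and the minima on both sides kept as optimised at B3LYP-D3(BJ)/def2-SVP, the barrier in electronic energy above the reactant at its lowest located minimum in the gas phase comes to 19.1 kcal/mol at B3LYP-D3(BJ)/def2-SVP, 17.9 kcal/mol at B3LYP-D3(BJ)/6-31G(d), 18.5 kcal/mol at M06-2X/def2-TZVP, 25.4 kcal/mol at PBE0-D3(BJ)/def2-SVP and 17.6 kcal/mol at ωB97M-V/def2-TZVP.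

B: And set against the geometry's own level?

A: With B3LYP-D3(BJ)/def2-SVP as the reference, B3LYP-D3(BJ)/6-31G(d)//B3LYP-D3(BJ)/def2-SVP gives a barrier, counted from the reactant at its lowest located minimum, that is 1.2 kcal/mol lower, in electronic energy in the gas phase. With B3LYP-D3(BJ)/def2-SVP as the reference, M06-2X/def2-TZVP//B3LYP-D3(BJ)/def2-SVP moves the barrier, counted from the reactant at its lowest located minimum, by no more than 0.6 kcal/mol, in electronic energy in the gas phase: the two values count as about the same. The remaining case is this: with B3LYP-D3(BJ)/def2-SVP as the reference, PBE0-D3(BJ)/def2-SVP//B3LYP-D3(BJ)/def2-SVP gives a barrier, counted from the reactant at its lowest located minimum, that is 6.3 kcal/mol higher, in electronic energy in the gas phase.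

B: Where does the step lead?

A: The path ends with a reaction energy that comes to 3.8 kcal/mol in electronic energy between the minima at the two ends of the path at ωB97M-V/def2-TZVP//B3LYP-D3(BJ)/def2-SVP in the gas phase. The same ends also have a reaction energy that comes to 10.0 kcal/mol in electronic energy between the minima at the two ends of the path at B3LYP-D3(BJ)/def2-SVP in the gas phase. The two sides show a reaction energy that comes to 6.1 kcal/mol in electronic energy between the separate, relaxed molecules of the two sides at ωB97M-V/def2-TZVP//B3LYP-D3(BJ)/def2-SVP in the gas phase. The blind forecast of 5.0 kcal/mol for the reaction energy in electronic energy between the separate, relaxed molecules of the two sides at ωB97M-V/def2-TZVP//B3LYP-D3(BJ)/def2-SVP in the gas phase turned out 1.1 kcal/mol too low, which counts as a hit.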